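`COc1ccc([CH:6]=[N+:5]=[N-:4])cc1.C[C:3]#[CH:7]>>COc1ccc([C@H:6]2[N:5]=[N:4][CH:7]=[C:3]2C)cc1`

`COc1ccc([CH:6]=[N+:5]=[N-:4])cc1.Br[C:3]#[CH:7]>>COc1ccc([C@@H:6]2[N:5]=[N:4][CH:7]=[C:3]2Br)cc1`

One class holds both reactions shown: taken from left to right as drawn, either one is a 1,3-dipolar cycloaddition of a diazo compound to an alkyne.

One swap separates the two: the methyl member has a methyl group on C3 where the bromo member has a bromine atom. Left-hand side, in both: two molecules. One is a diazo compound, with a para-methoxyphenyl ring and a hydrogen on C6, and the chain C6, N5, N4 ending in a terminal nitrogen; N5 carries the positive formal charge, N4 the negative one. The other is a terminal alkyne, C3 triply bonded to C7, with a hydrogen on C7. Right-hand side, in both: one molecule, built on a ring of five atoms, C6, N5, N4, C7 and C3. Two bonds are new: C6-C3 and N4-C7. Every pair of atoms bonded on the left stays bonded on the right. C6-N5 drops to a single bond, and C3-C7 drops to a double bond. The formal charges on N5 and N4 are gone. The changed group sits directly on C3 on both sides: on the left on the alkyne carbon that is bonded to C7, on the right on the ring carbon between C6 and C7. C3 is one of the atoms whose bonds change, so the group stands on such an atom itself.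

What is compared throughout is the electronic reaction energy in the gas phase; both reaction energies are defined alike: the difference between the separate, relaxed molecules of the two sides, with the left-hand side subtracted; two reaction energies within 1.0 kcal/mol of each other are too close to call; otherwise the more negative one is named as the lower; at neither level is a structure relaxed again: reactants and products stand as optimised at B3LYP-D3(BJ)/def2-SVP.

At B3LYP-D3(BJ)/def2-SVP the reaction energy of the methyl member is -49.4 kcal/mol and that of the bromo member -54.9 kcal/mol; the two differ by 5.5 kcal/mol, with the bromo member the lower.

The methyl member's reaction energy at B3LYP-D3(BJ)/def2-TZVP amounts to -44.9 kcal/mol, the bromo member's to -50.9 kcal/mol; the two differ by 6.0 kcal/mol, with the bromo member the lower.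

Subtracting the methyl member's reaction energy from the bromo member's gives the energy of a formal exchange: the bromo member's reaction forwards, the methyl member's backwards.

Putting B3LYP-D3(BJ)/def2-TZVP in place of B3LYP-D3(BJ)/def2-SVP shifts the methyl member's reaction energy by +4.5 kcal/mol and the bromo member's by +4.0 kcal/mol; the difference between the two changes by 0.5 kcal/mol, from -5.5 kcal/mol to -6.0 kcal/mol.

The count for this class covers 329 pairs built from 315 reactions: the median sizes are 5.2 kcal/mol for the shift of a reaction energy and 0.6 kcal/mol for the change of a difference; in eight pairs out of ten the change stays at 1.2 kcal/mol or less; for the 261 pairs that can be ranked at B3LYP-D3(BJ)/def2-SVP, the ranking at B3LYP-D3(BJ)/def2-TZVP is the same in 228, reversed in 3 and too close to call in 30; that count includes this pair.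

If the pair is a new one of this class, no correction is applied: the difference at B3LYP-D3(BJ)/def2-SVP is taken over at B3LYP-D3(BJ)/def2-TZVP, and eight times out of ten that misses by 1.2 kcal/mol or less; the lower member stays the lower in 228 of 261 pairs that can be ranked; for a single reaction energy the median shift is 5.2 kcal/mol, two times the difference's 0.6 kcal/mol or more; whether either level is right in itself, these counts do not say.

This pair's own difference changes by 0.5 kcal/mol between the two settings, within the rule's 1.2 kcal/mol; the bromo member stays the lower member, at B3LYP-D3(BJ)/def2-SVP and at B3LYP-D3(BJ)/def2-TZVP.

How often such an estimate holds was counted on some computed cases of the class; for further cases it may hold less often.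

On the same geometries the more reliable ωB97M-V/def2-TZVP gives reaction energies of -53.3 kcal/mol for the methyl member and -58.6 kcal/mol for the bromo member.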